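How high is the barrier of the step `C[C:1]1=[N+:3]([O-:4])CCC1.C/[CH:9]=[CH:2]\C(F)(F)F>>C[C@@:1]12CCC[N:3]1[O:4][C@H:2](C(F)(F)F)[C@@H:9]2C`, and what becomes of that number as the kind of energy changes?

In `C[C:1]1=[N+:3]([O-:4])CCC1`, C1 carries a methyl group and stands in a five-membered ring with N3. N3 bears O4 and holds the positive formal charge, and O4 holds the negative one. In the alkene `C/[CH:9]=[CH:2]\C(F)(F)F`, C9 carries a methyl group and C2 carries a trifluoromethyl group, and the two groups are cis across the double bond.

The step drawn here, read from left to right, is a 1,3-dipolar cycloaddition of a nitrone to an alkene.

Two bonds form, C1-C9 and O4-C2. C1-N3 drops to a single bond, and C9-C2 drops to a single bond. The new ring holds C1, C9, C2, O4 and N3, and the product is `C[C@H]1[C@@H](C(F)(F)F)ON2CCC[C@@]12C`.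

The forecaster reasoned that the new quaternary centre at C1 and the substituents on both alkene ends would raise the barrier. It reasoned that the trifluoromethyl group would help by making the alkene a reasonable partner for the nitrone. The forecaster expected two pi bonds traded for two sigma bonds to give a strongly negative reaction energy, but it thought the quaternary centre and the fused bicyclic frame would leave the step moderately exothermic.

Now to the numbers, and unless the sentence names something else, read every energy as electronic energy at ωB97M-V/def2-TZVP on geometries from B3LYP-D3(BJ)/def2-SVP in the gas phase and every barrier as measured from the separated molecules. On this convention the calculation arrives at a barrier of 14.9 kcal/mol at ωB97M-V/def2-TZVP//B3LYP-D3(BJ)/def2-SVP in the gas phase, in electronic energy, above the separated molecules.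

The blind forecast of 16.0 kcal/mol for the barrier in electronic energy above the separated molecules at ωB97M-V/def2-TZVP//B3LYP-D3(BJ)/def2-SVP in the gas phase proved 1.1 kcal/mol too high, which counts as a hit.

Zero-point energy enters next, giving a barrier of 16.9 kcal/mol at ωB97M-V/def2-TZVP//B3LYP-D3(BJ)/def2-SVP in the gas phase, in electronic energy with zero-point energy, above the separated molecules. Enthalpy comes after it, with a barrier of 15.9 kcal/mol at ωB97M-V/def2-TZVP//B3LYP-D3(BJ)/def2-SVP in the gas phase, in enthalpy, above the separated molecules.

The free-energy stage opens with a barrier of 31.9 kcal/mol at ωB97M-V/def2-TZVP//B3LYP-D3(BJ)/def2-SVP in the gas phase, in free energy (harmonic, 1 atm), above the separated molecules. The treatment of the low modes then leads to a barrier of 31.8 kcal/mol at ωB97M-V/def2-TZVP//B3LYP-D3(BJ)/def2-SVP in the gas phase, in free energy (low modes after Grimme, 1 atm), above the separated molecules.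

A standard state fixes the reference at which each molecule is counted: a pressure for a gas, a concentration for dissolved species. On a concentration basis, the step shows a barrier of 30.0 kcal/mol at ωB97M-V/def2-TZVP//B3LYP-D3(BJ)/def2-SVP in the gas phase, in free energy (harmonic, 1 M), above the separated molecules. With both choices made, the calculation reaches a barrier of 29.9 kcal/mol at ωB97M-V/def2-TZVP//B3LYP-D3(BJ)/def2-SVP in the gas phase, in free energy (low modes after Grimme, 1 M), above the separated molecules.

The step leads on to its product. The path ends with a -11.5 kcal/mol reaction energy at B3LYP-D3(BJ)/def2-SVP in the gas phase, in electronic energy, between the minima at the two ends of the path. The single points on that path give a -18.7 kcal/mol reaction energy at ωB97M-V/def2-TZVP//B3LYP-D3(BJ)/def2-SVP in the gas phase, in electronic energy, between the minima at the two ends of the path. The relaxed molecules show a -29.1 kcal/mol reaction energy at ωB97M-V/def2-TZVP//B3LYP-D3(BJ)/def2-SVP in the gas phase, in electronic energy, between the separate, relaxed molecules of the two sides.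

The blind forecast of -25.0 kcal/mol for the reaction energy in electronic energy between the separate, relaxed molecules of the two sides at ωB97M-V/def2-TZVP//B3LYP-D3(BJ)/def2-SVP in the gas phase proved 4.1 kcal/mol too high.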